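Start with what you can read off the drawing, the groups that sit on and next to the reacting atoms: `C[N:3]=[C:9]=O.[H]/N=[CH:8]/C>>[H]/N=[C:8](/C)[C:9](=O)[NH:3]C`. The class of this step gathers steps that start from two molecules, drawn from a public data set and recomputed alike, in each of which, as here, a carbon-carbon bond forms, a hydrogen-nitrogen bond forms, a carbon-hydrogen bond breaks and a carbon-nitrogen double bond becomes a single bond. For the class it counts which bonds change and which of them share an atom, nothing else in the molecules; no member has more than 10 non-hydrogen atoms.

What do you have on the left? The first molecule is methyl isocyanate: N3 carries a methyl group and is doubly bonded to C9, and C9 also carries a doubly bonded oxygen. The second molecule is an imine: C8 carries a methyl group and the hydrogen H8, and its double bond runs to a nitrogen that bears a hydrogen of its own. Now, which bonds change, and between which atoms? The hydrogen H8 passes from carbon to nitrogen: C8-H8 breaks and N3-H8 forms. The two carbons become joined, as the new bond C9-C8 forms. N3-C9 drops to a single bond. What do these changes make at the saddle point? There, C8, C9, N3 and H8 form a ring of four atoms. And what is new in the product? C8 now bears C9 in place of H8, and N3 now bears the former H8 beside its methyl group, which gives you an amide group attached to the imine carbon.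

Both barriers are electronic energies in the gas phase, counted from the separated molecules, on geometries from B3LYP-D3(BJ)/def2-SVP. 66.0 kcal/mol at M06-2X/def2-TZVP, 64.7 kcal/mol at ωB97M-V/def2-TZVP: this step's barrier moves by -1.3 kcal/mol between the two. In its class, 76 steps computed alike, the same change comes to -0.9 kcal/mol in the median and to between -1.6 kcal/mol and +0.5 kcal/mol in eight of ten: this step lies inside that span. Here the allowance outweighs the class's median move, -0.9 kcal/mol; for a next step of this class computed alike, add the class's median to its barrier at M06-2X/def2-TZVP and allow 1.4 kcal/mol either way for the barrier at ωB97M-V/def2-TZVP: in the class itself that held for eight of ten or more of the steps. Taken as it is, this step's barrier at M06-2X/def2-TZVP misses the one at ωB97M-V/def2-TZVP by 1.3 kcal/mol; adding the median gives 65.1 kcal/mol and leaves 0.4 kcal/mol: within the allowance. This step is itself among the 76 steps counted.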